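A: How high is the barrier in this amide?

B: Begin with the drawing. `c1(ccc(Oc2ccccc2)[c:4](c1)[N:5]([C:2](=[O:1])[CH2:3][F:6])[CH2:7]c1cc(ccc1OC)OC)F`

A: Which bond turns?

B: The moving bond is C2-N5. C2 carries O1 and the fluoromethyl carbon C3, whose fluorine is F6. N5 carries C7, the methylene of a benzyl group whose ring bears methoxy groups, and C4, a ring carbon of an aryl group that bears a fluorine and a phenoxy group. The step is a turn about the carbon-nitrogen bond in an N-aryl amide.

A: Where do the numbers come from?

B: Energies and structures were computed with OrbMol v2 (a neural network potential). That run came after a blind forecast, made from the drawing, the type of step and a note on the start, with no number in sight.

A: Tell the forecast first.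

B: The forecaster reasoned that the barrier came from breaking the overlap of the nitrogen lone pair with the carbonyl, and that the aryl group competed only weakly for that lone pair. It judged that the ortho phenoxy group turned the ring nearly perpendicular to the amide plane, leaving the aryl to act mainly through inductive pull and bulk. It took this to mean a somewhat weaker amide bond than in a simple dialkyl amide, with crowding around nitrogen raising the ground state further, while the electron-withdrawing fluoromethyl group on C2 pushed the barrier slightly back up. It also noted that the gas phase offered no surroundings to stabilise the polar planar form. For the end point, it reasoned that tertiary anilides favoured the aryl lying anti to the oxygen, and that moving C4 next to O1 brought in repulsion from the ring's pi cloud and put the benzyl group beside the fluoromethyl group, while the fluorine could stay anti to the oxygen in both forms, which placed the end somewhat above the start. At the saddle point, it pictured nitrogen pyramidalising and losing its resonance, which stretched C2-N5 to a near single-bond value.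

A: What did the calculation find for the barrier?

B: Values are gas-phase electronic energy, measured from the starting form. The computation gives a 13.9 kcal/mol barrier. A single starting conformer stands behind the barrier. It also gives a barrier of 12.0 kcal/mol for the way back. The end lies 1.9 kcal/mol above the start. The guess for the barrier, 15.0 kcal/mol, proved 1.1 kcal/mol too high. On end minus start the forecaster gave 2.0 kcal/mol, which is 0.1 kcal/mol too high.

A: How do the groups move around the bond?

B: In the first minimum the torsion angle O1-C2-N5-C7 is about 0°, at the transition state 77°, in the second minimum about 175°. In the first minimum the torsion O1-C2-N5-C4 is about -170°, at the transition state -65°, in the second minimum about 5°. The side of O1 is held by C7 in the first minimum and by C4 in the second minimum. At the transition state C7 and C4 straddle the carbonyl plane and lean toward O1.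

A: What happens to the bond itself, and to the atoms at its ends?

B: In the first minimum C2-N5 is 1.37 Å, at the saddle point 1.44 Å, in the second minimum 1.38 Å. For the axis at the saddle point the guess, 1.44 Å, equals what was computed. The angle sum at N5 is 359° in the first minimum, about 350° at the saddle and 359° in the second minimum. At the transition state C2-O1 is 1.19 Å; it is 1.21 Å in the first minimum and 1.21 Å in the second minimum.

A: Does the fluoromethyl group take part?

B: A turn about C2-C3 comes with the motion, and the torsion N5-C2-C3-F6 goes from about -95° through 179° in the transition state to about 150°. The guess that the fluorine could stay anti to the oxygen did not hold in either computed minimum.

A: What stands behind these energies?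

B: OrbMol v2 stands in for ωB97M-V/def2-TZVPD.

A: Is there a second route for this bond?

B: Just one of the two paths over the top was computed.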